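`FC(F)(F)[C@@H:1]1[CH:7]=[CH:9][O:3]1`

A: The bonds to watch are O3-C1, O3-C9, C7-C1 and C9-C7 in `FC(F)(F)[C@@H:1]1[CH:7]=[CH:9][O:3]1>>FC(F)(F)/[CH:1]=[CH:7]\[CH:9]=[O:3]`. O3-C1 breaks, O3-C9 rises to a double bond, C7-C1 rises to a double bond, and C9-C7 drops to a single bond. The trifluoromethyl group stands on C1, and the ring oxygen is O3.

B: So the ring opens and a carbonyl appears at C9.

A: As drawn, from left to right, this step is a four-electron ring opening of a 2H-oxete.

B: Then two things are open. How high is the saddle point between these two structures, and how far does that height depend on the way it is counted?

A: Start from the plain convention. The level is ωB97M-V/def2-TZVP//B3LYP-D3(BJ)/def2-SVP in the gas phase and the energies are given in electronic energy, unless something else is named; a barrier is counted from the reactant at its lowest located minimum. Reaching the saddle point takes a barrier of 33.0 kcal/mol in electronic energy above the reactant at its lowest located minimum at ωB97M-V/def2-TZVP//B3LYP-D3(BJ)/def2-SVP in the gas phase.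

B: Now the vibrations. What does the zero-point energy do to that?

A: The calculation has a barrier of 31.3 kcal/mol in electronic energy with zero-point energy above the reactant at its lowest located minimum at ωB97M-V/def2-TZVP//B3LYP-D3(BJ)/def2-SVP in the gas phase. Going from electronic energy to electronic energy with zero-point energy at B3LYP-D3(BJ)/def2-SVP in the gas phase lowers the barrier, counted from the reactant at its lowest located minimum, by 1.7 kcal/mol.

B: The next count?

A: That count comes to a barrier of 31.2 kcal/mol in enthalpy above the reactant at its lowest located minimum at ωB97M-V/def2-TZVP//B3LYP-D3(BJ)/def2-SVP in the gas phase. Going from electronic energy to enthalpy at B3LYP-D3(BJ)/def2-SVP in the gas phase lowers the barrier, counted from the reactant at its lowest located minimum, by 1.7 kcal/mol.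

B: And free energy?

A: The same saddle point carries a barrier of 31.5 kcal/mol in free energy (harmonic, 1 atm) above the reactant at its lowest located minimum at ωB97M-V/def2-TZVP//B3LYP-D3(BJ)/def2-SVP in the gas phase. Going from electronic energy to free energy (harmonic, 1 atm) at B3LYP-D3(BJ)/def2-SVP in the gas phase lowers the barrier, counted from the reactant at its lowest located minimum, by 1.5 kcal/mol.

B: Then the low modes.

A: Their treatment brings a barrier of 31.4 kcal/mol in free energy (low modes after Grimme, 1 atm) above the reactant at its lowest located minimum at ωB97M-V/def2-TZVP//B3LYP-D3(BJ)/def2-SVP in the gas phase. Going from electronic energy to free energy (low modes after Grimme, 1 atm) at B3LYP-D3(BJ)/def2-SVP in the gas phase lowers the barrier, counted from the reactant at its lowest located minimum, by 1.6 kcal/mol.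

B: What is left is the standard state. What does it mean here?

A: For a dissolved species, the standard state is the reference concentration at which its free energy is quoted. The harmonic count stands at a barrier of 31.5 kcal/mol in free energy (harmonic, 1 M) above the reactant at its lowest located minimum at ωB97M-V/def2-TZVP//B3LYP-D3(BJ)/def2-SVP in the gas phase. With the low modes treated, the count stands at a barrier of 31.4 kcal/mol in free energy (low modes after Grimme, 1 M) above the reactant at its lowest located minimum at ωB97M-V/def2-TZVP//B3LYP-D3(BJ)/def2-SVP in the gas phase.

B: Keep the geometries and change the level.

A: Keeping the structures of the saddle point and of the minima on both sides as B3LYP-D3(BJ)/def2-SVP gave them, the barrier in electronic energy above the reactant at its lowest located minimum in the gas phase is 29.9 kcal/mol at B3LYP-D3(BJ)/def2-SVP, 28.9 kcal/mol at B3LYP-D3(BJ)/6-31G(d), 35.7 kcal/mol at M06-2X/6-31G(d), 33.0 kcal/mol at PBE0-D3(BJ)/def2-TZVP and 33.0 kcal/mol at ωB97M-V/def2-TZVP.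

B: Against the geometry's own level, what moves?

A: Going from B3LYP-D3(BJ)/def2-SVP to B3LYP-D3(BJ)/6-31G(d)//B3LYP-D3(BJ)/def2-SVP, in electronic energy in the gas phase, moves the barrier, counted from the reactant at its lowest located minimum, by 1.0 kcal/mol, which counts as about the same.

B: The next one?

A: Going from B3LYP-D3(BJ)/def2-SVP to M06-2X/6-31G(d)//B3LYP-D3(BJ)/def2-SVP, in electronic energy in the gas phase, raises the barrier, counted from the reactant at its lowest located minimum, by 5.8 kcal/mol.

B: And the third?

A: Going from B3LYP-D3(BJ)/def2-SVP to PBE0-D3(BJ)/def2-TZVP//B3LYP-D3(BJ)/def2-SVP, in electronic energy in the gas phase, raises the barrier, counted from the reactant at its lowest located minimum, by 3.1 kcal/mol.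

B: Now a continuum around the molecule.

A: Going from the gas phase to a conductor-like polarizable continuum model of acetonitrile at B3LYP-D3(BJ)/def2-SVP, in electronic energy, moves the barrier, counted from the reactant at its lowest located minimum, by 1.0 kcal/mol, which counts as about the same. Going from the gas phase to the SMD (solvation model based on density) continuum model of acetonitrile at B3LYP-D3(BJ)/def2-SVP, in electronic energy, moves the barrier, counted from the reactant at its lowest located minimum, by 0.9 kcal/mol, which counts as about the same.

B: The second solvent?

A: Going from the gas phase to a conductor-like polarizable continuum model of toluene at B3LYP-D3(BJ)/def2-SVP, in electronic energy, moves the barrier, counted from the reactant at its lowest located minimum, by 0.5 kcal/mol, which counts as about the same. Going from the gas phase to the SMD (solvation model based on density) continuum model of toluene at B3LYP-D3(BJ)/def2-SVP, in electronic energy, moves the barrier, counted from the reactant at its lowest located minimum, by 0.4 kcal/mol, which counts as about the same.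

B: Where does the step lead?

A: The path shows a reaction energy of -21.9 kcal/mol in electronic energy between the minima at the two ends of the path at B3LYP-D3(BJ)/def2-SVP in the gas phase. It shows a reaction energy of -17.6 kcal/mol in electronic energy between the minima at the two ends of the path at ωB97M-V/def2-TZVP//B3LYP-D3(BJ)/def2-SVP in the gas phase.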